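Which bonds, by their atom labels, have to be made and broken in `C[C:9]#[N+:3][S-:2].C[C:7](C)=[CH:6]CC#N>>C[C:9]1=[N:3][S:2][C@H:6](CC#N)[C:7]1(C)C`?

The step drawn here, read from left to right, is a 1,3-dipolar cycloaddition of a nitrile sulfide to an alkene.

Two bonds form: C9-C7 joins the nitrile carbon to one alkene carbon, and S2-C6 joins the sulfur to the other alkene carbon. C9-N3, a triple bond on the left, drops to a double bond, and C7-C6 drops to a single bond.

Which molecules stand on the left? `C[C:9]#[N+:3][S-:2]` is the nitrile sulfide, an open chain of C9, N3 and S2 with a methyl group on C9, a formal positive charge on N3 and a formal negative charge on S2. `CC(C)=CCC#N` is the alkene, with a cyano group on its chain.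

What stands on the right? `C[C:9]1=[N:3][S:2][C@H:6](CC#N)[C:7]1(C)C` is a single neutral molecule, and its five-membered ring holds C9, N3, S2, C6 and C7. The formal charges of the nitrile sulfide are gone.

What sits at the alkene carbons? C7 carries two methyl groups and becomes a ring carbon bearing four carbon neighbours. C6 carries one hydrogen and a cyanomethyl group, and it is drawn on the product side as a stereocentre with one configuration.

For both reaction energies the reactant side's energy is taken off the product side's: a difference between the separate, relaxed molecules of the two sides; the class is one in which two molecules become one; the geometries, the harmonic frequencies and the energies all come from one level, B3LYP-D3(BJ)/def2-SVP in the gas phase; each species counts as an ideal gas at 1 atm, 298.15 K.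

This step's reaction energy is -41.7 kcal/mol in electronic energy and -23.1 kcal/mol in free energy: a correction of +18.6 kcal/mol.

+16.1 kcal/mol is the entropy term by itself: two freely moving molecules have become one, which trades translation and rotation for vibration; the rest of the correction, +2.5 kcal/mol, is zero-point energy and thermal enthalpy.

Leaving the class aside and counting all 22,021 computed steps in which two molecules become one, none larger than 28 non-hydrogen atoms, the correction has a median of +18.1 kcal/mol, and four in five lie between +16.1 kcal/mol and +19.7 kcal/mol; so a step of no known class is estimated by its electronic reaction energy plus 18.1 kcal/mol, with 2.0 kcal/mol as the margin. That margin comes from the classes counted, most of them cycloadditions, and does not hold for every class: many steps that join two molecules add only about 15 kcal/mol.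

The 792 steps counted for this class have their median correction at +17.5 kcal/mol, and four in five of the corrections lie between +16.2 kcal/mol and +18.8 kcal/mol; this step lies inside that range.

For a further step of the class: add 17.5 kcal/mol to its electronic reaction energy to obtain the one in free energy; margin 1.3 kcal/mol (how far that range reaches from its median); what the margin covers is the correction's spread, not the error of a reaction energy.

This step by the coarser rule: -23.6 kcal/mol, against -23.1 kcal/mol from the calculation, a gap of 0.5 kcal/mol, inside that rule's margin of 2.0 kcal/mol.

The class's rule yields -41.7 kcal/mol plus 17.5 kcal/mol, that is -24.2 kcal/mol, and leaves 1.1 kcal/mol to the computed -23.1 kcal/mol: inside the class's margin of 1.3 kcal/mol; the nearer estimate is the coarser one. On the same geometries the more reliable ωB97M-V/def2-TZVP gives this step an electronic reaction energy of -49.2 kcal/mol.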